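The formyl member: `[CH:1]#[N+:2][S-:4].C[C:8](C)=[CH:3]C=O>>C[C:8]1(C)[CH:1]=[N:2][S:4][C@@H:3]1C=O`

The 3-chlorophenyl member: `[CH:1]#[N+:2][S-:4].C[C:8](C)=[CH:3]c1cccc(Cl)c1>>C[C:8]1(C)[CH:1]=[N:2][S:4][C@H:3]1c1cccc(Cl)c1`

As drawn, from left to right, either reaction is a 1,3-dipolar cycloaddition of a nitrile sulfide to an alkene.

The single change between the two structures is the group on C3: a formyl group in the formyl member, a 3-chlorophenyl group in the 3-chlorophenyl member. Everything else in the drawings is identical, except for the products' stereo mark at C3, which is arbitrary: each reaction gives both enantiomers. The nitrile sulfide `[CH:1]#[N+:2][S-:4]` is the partner in both reactions: a chain of C1, N2 and S4, with a hydrogen on C1, a positive formal charge on N2 and a negative one on S4. The alkene partner is `C[C:8](C)=[CH:3]C=O` in the formyl member and `C[C:8](C)=[CH:3]c1cccc(Cl)c1` in the 3-chlorophenyl member. Its double bond is C8-C3; C8 carries two methyl groups, and C3 carries one hydrogen and the group that varies. In both reactions, C1-C8 forms and S4-C3 forms, and no bond is drawn as breaking. C8-C3 drops to a single bond, and C1-N2, drawn triple in the nitrile sulfide, is drawn double in the product. The varied group sits directly on C3, an atom that gains a bond to S4. Each product is a neutral five-membered ring of three carbons, one nitrogen and one sulfur: `CC1(C)C=NS[C@@H]1C=O` and `CC1(C)C=NS[C@H]1c1cccc(Cl)c1`.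

No structure is optimised anew for either level: the geometries are those of B3LYP-D3(BJ)/def2-SVP; every barrier below is an electronic energy in the gas phase; either member's barrier starts from the separated molecules; no lower barrier is named where the two lie within 1.0 kcal/mol. At B3LYP/def2-SVP, the formyl member has a barrier of 12.4 kcal/mol and the 3-chlorophenyl member one of 15.5 kcal/mol; the gap is 3.1 kcal/mol, and the lower barrier is the formyl member's. The formyl member's barrier stands at 4.2 kcal/mol and the 3-chlorophenyl member's at 6.1 kcal/mol at B3LYP-D3(BJ)/def2-SVP; the formyl member's is the lower by 1.9 kcal/mol. Between B3LYP/def2-SVP and B3LYP-D3(BJ)/def2-SVP the two barriers move by -8.2 kcal/mol (the formyl member) and -9.4 kcal/mol (the 3-chlorophenyl member); with its sign, as the 3-chlorophenyl member's barrier less the formyl member's, the gap reads +3.1 kcal/mol and then +1.9 kcal/mol: a move of 1.2 kcal/mol. Over 522 counted pairs, made of 364 reactions of this class, a single barrier moves by a median of 9.3 kcal/mol, the gap of a pair by a median of 0.6 kcal/mol, signs left aside; eight of ten gaps stay within 1.8 kcal/mol; of the 317 pairs whose gap is called at B3LYP/def2-SVP, the order at B3LYP-D3(BJ)/def2-SVP is the same in 227, the reverse in 8 and too close to call in 82; this pair is one of those counted. Where a further pair of the class comes in, the estimate of the gap at B3LYP-D3(BJ)/def2-SVP is the gap at B3LYP/def2-SVP, to within 1.8 kcal/mol in eight cases of ten; against a gap's 0.6 kcal/mol, a barrier's own median move is 9.3 kcal/mol: twice as much or more; these numbers leave aside how near either level comes to the truth. For this pair the gap's move is 1.2 kcal/mol: within the 1.8 kcal/mol that covers eight cases of ten; the pair's order holds: the formyl member has the lower barrier at B3LYP/def2-SVP and at B3LYP-D3(BJ)/def2-SVP.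

How often such an estimate holds was counted on some computed cases of the class; for further cases it may hold less often.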